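Both members share one skeleton, drawn for the amino member as `C=[C:5]=[N:1][C:9](N)=[C:7](C)C` and for the hydrogen member as `C=[C:5]=[N:1][CH:9]=[C:7](C)C`. A cumulated unit ends at N1 through its central carbon C5. N1 is bonded to C9, and C9 is doubly bonded to C7, which bears two methyl groups. In the step, written for the amino member as `C=[C:5]=[N:1][C:9](N)=[C:7](C)C>>C=[C:5]1[N:1]=[C:9](N)[C:7]1(C)C`, the bond C7-C5 forms, and the reacting atoms make a ring of four atoms at the transition state. In the drawn product N1 is doubly bonded to C9, and N1-C5 and C7-C9 have dropped from double to single bonds, with the methylene group still attached to C5. The one change lies on C9, which carries either an amino group or a hydrogen. C9 takes no part in the new bond itself; it is the ring atom between N1 and C7.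

From the structures alone, the forecaster reasoned that C5 would act as the electrophilic site and that C7 would attack it. It reasoned that an amino group on C9 should push electron density through the double bond onto C7. The hydrogen member was thought to offer C7 a weaker push from its two methyl groups alone. The forecaster argued that the amino group should also stabilise the developing double bond between C9 and N1 on the way to the ring. The forecaster therefore expected the amino member to have the lower barrier, by a clear margin.

For everything below, energies are given in electronic energy at ωB97M-V/def2-TZVP//B3LYP-D3(BJ)/def2-SVP in the gas phase, unless something else is named, and a barrier is counted from the minimum at the reactant end of the path. On the ordering of the two members, the blind forecast that the amino member would have the lower barrier holds: the barrier in electronic energy above the minimum at the reactant end of the path at ωB97M-V/def2-TZVP//B3LYP-D3(BJ)/def2-SVP in the gas phase for the amino member, 28.8 kcal/mol, is lower than that for the hydrogen member, 40.7 kcal/mol. Set side by side, the barrier in electronic energy above the minimum at the reactant end of the path at ωB97M-V/def2-TZVP//B3LYP-D3(BJ)/def2-SVP in the gas phase of the amino member lies 11.9 kcal/mol below that of the hydrogen member. The blind forecast of 4.0 kcal/mol for the gap by which the amino member would lie below the other, both barriers taken in electronic energy above the minimum at the reactant end of the path at ωB97M-V/def2-TZVP//B3LYP-D3(BJ)/def2-SVP in the gas phase, came out 7.9 kcal/mol too small.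

The geometry's own level can be consulted for each member in turn. There the hydrogen member has a 43.3 kcal/mol barrier in electronic energy above the minimum at the reactant end of the path at B3LYP-D3(BJ)/def2-SVP in the gas phase for the hydrogen member. The amino member comes to a 29.7 kcal/mol barrier in electronic energy above the minimum at the reactant end of the path at B3LYP-D3(BJ)/def2-SVP in the gas phase for the amino member.

Where each step ends is the next matter: the reaction energy in electronic energy between the minima at the two ends of the path at ωB97M-V/def2-TZVP//B3LYP-D3(BJ)/def2-SVP in the gas phase for the hydrogen member, -0.5 kcal/mol, is higher than that for the amino member, -15.4 kcal/mol.

The two saddle points remain to be inspected, and here bond orders are Wiberg bond orders in the IAO basis, at B3LYP-D3(BJ)/def2-SVP. According to the calculation, the transition state of the amino member is early. For the other substituent, the transition state of the hydrogen member is central. The bond that closes the ring is C7-C5, and in the optimised structures C7-C5 at the transition state of the amino member, 2.18 Å, is longer than that bond at the transition state of the hydrogen member, 2.10 Å. How does this distance go with the barrier in the pair?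

In this pair the lower barrier in electronic energy above the minimum at the reactant end of the path at ωB97M-V/def2-TZVP//B3LYP-D3(BJ)/def2-SVP in the gas phase goes with the longer C7-C5 distance at the transition state.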